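Question: for the step `C[Se@@:1](=[O:5])[CH2:7]/[CH:2]=[CH:9]/c1ccoc1>>C[Se:1][O:5][C@@H:9](c1ccoc1)[CH:2]=[CH2:7]`, which bonds change, and where does the shift of its barrier stand among the steps of its class?

As drawn, from left to right, this step is a [2,3]-sigmatropic rearrangement of an allylic sulfoxide or selenoxide (the Mislow-Evans type).

The bonds to be made and broken are these: C9-O5 forms and C7-Se1 breaks. Se1-O5 drops to a single bond, C9-C2 drops to a single bond, and C2-C7 rises to a double bond. At the saddle point the reacting atoms form a ring of five atoms. The reactant is a selenoxide: Se1 carries a methyl group, O5 and the methylene carbon C7, and it is a stereocentre as drawn. C7 is joined to C2, and the trans double bond between C2 and C9 bears, on C9, a furan ring attached through a ring carbon one atom removed from the ring oxygen. In the product, O5 links Se1 to C9, and Se1 has the methyl group and O5 as its two neighbours. C9 carries O5, one hydrogen, the furan ring and C2, and it is a stereocentre as drawn. C2 bears one hydrogen, and C7 is a terminal methylene end.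

The barriers told here are electronic energies, all at B3LYP-D3(BJ)/def2-SVP; nothing was optimised in a solvent model: the gas-phase geometries are kept, and the energy in such a model is computed on them as they are; a barrier is counted from the reactant at its lowest located minimum. The barrier of this step is 8.5 kcal/mol in the gas phase, 11.5 kcal/mol in a conductor-like polarizable continuum model of acetonitrile, a shift of +3.0 kcal/mol with the change of medium. Among the steps counted for the class, 157 in all, the median of the shifts is +2.8 kcal/mol, and +1.9 kcal/mol to +3.4 kcal/mol is the span of eight in ten; this step is one of the counted; it lies within that span. When a further step of the class is taken up, its barrier in the gas phase plus 2.8 kcal/mol stands for the one in the conductor-like model of acetonitrile; the margin on that is 0.9 kcal/mol, the span's greatest distance from the median; such a margin leaves the continuum model's own error aside. On the present step 8.5 kcal/mol plus 2.8 kcal/mol comes out at 11.3 kcal/mol, and the calculation in the conductor-like model of acetonitrile has 11.5 kcal/mol, and that leaves 0.2 kcal/mol, inside the margin; the barrier in the gas phase, left as it is, lies 3.0 kcal/mol from the value computed in the conductor-like model of acetonitrile. With the geometries unchanged, a better level, ωB97M-V/def2-TZVP, gives this step a gas-phase barrier of 16.5 kcal/mol.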